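On seeing the structures, the forecaster thought of a ring-shaped handover of two hydrogens to an alkene. The structures themselves are quickly read. The alkene is `C[C:6](C)=[CH2:5]`, with two methyl groups on C6 and with C5 as its methylene carbon. Its partner is `N[NH:9][CH3:4]`, in which C4 is a methyl carbon bonded to N9, and N9 also bears an amino group. The products are `C[CH:6](C)[CH3:5]` and `N[N:9]=[CH2:4]`. Between the two sides C6-H4 forms and C5-H9 forms, while H4-C4 breaks and H9-N9 breaks. C4-N9 rises to a double bond, and C6-C5 drops to a single bond. The six reacting atoms make up a ring of six at the saddle point.

The forecaster reasoned that the barrier would be governed by the loss of H4 from C4. It thought that a saturated carbon should give up a hydrogen far less willingly than a nitrogen does. It also reasoned that lining up both transfers in one ring should add to the cost, so it expected a high barrier. The forecaster judged that the two methyl groups on C6 would change the picture little.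

For the geometry, the forecaster pictured H4 sitting roughly in the middle between its two carbons, and it expected the forming bond to C6 to be somewhat stretched beyond a normal bond. It expected H9-N9 to be stretched too but less than half-broken, since it thought that the nitrogen should release its hydrogen more readily. The forecaster assumed a moderate release of energy and an even, ring-shaped transfer, so it expected a central transition state.

Now the calculated geometry. The saddle point shows lengths of 1.54 Å for C6-H4 and 1.29 Å for C5-H9 and 1.25 Å for H4-C4 and 1.40 Å for H9-N9 at the transition state. For what follows on the bonds, the bond orders are of Wiberg's kind, in the IAO basis and the charges are IAO charges, at B3LYP-D3(BJ)/def2-SVP on the data set's geometries. On the two bonds to the alkene: C6-H4 stands at 33% of its change in bond order at the transition state, and C5-H9 stands at 56% of its change in bond order. On the two bonds of the hydrazine: H4-C4 stands at 34% of its change in bond order, and H9-N9 stands at 58% of its change in bond order. By this measure, the guess that H9-N9 would be less than half-broken does not hold. The ring's two heavy-atom bonds appear as C4-N9 with a bond order of 1.28 and C6-C5 with a bond order of 1.30. Over the whole ring, the four forming and breaking bonds have made 45% of their change in bond order on average.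

The energies need their convention: the level is B3LYP-D3/TZVP in the gas phase and the energies are given in electronic energy, unless something else is named; a barrier is counted from the separate reactants, each as the data set optimised it on its own. The energies are the RGD1 data set's own, at B3LYP-D3/TZVP; the set assigned the saddle point to this reaction with a trained classifier and reports no path followed from it at a DFT level; bond orders and charges are ours, at B3LYP-D3(BJ)/def2-SVP on the data set's geometries. For the climb the calculation gives a 39.6 kcal/mol barrier in electronic energy at B3LYP-D3/TZVP in the gas phase (above the separate reactants, each as the data set optimised it on its own). Between the two sides it gives a reaction energy of -10.7 kcal/mol in electronic energy at B3LYP-D3/TZVP in the gas phase (between the molecules of the two sides, each as the data set optimised it on its own). For the way back it gives a reverse barrier of 50.3 kcal/mol in electronic energy at B3LYP-D3/TZVP in the gas phase (above the separate products, each as the data set optimised it on its own).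

That leaves the verdicts, item by item. On the barrier: the blind forecast of 38.0 kcal/mol for the barrier in electronic energy at B3LYP-D3/TZVP in the gas phase (above the separate reactants, each as the data set optimised it on its own) came out 1.6 kcal/mol too low, which counts as a hit. On the carbon-hydrogen bond made at C6: the blind forecast of 1.45 Å for C6-H4 at the transition state came out 0.09 Å too short, which counts as a hit. On the nitrogen-hydrogen bond: the forecast of 1.30 Å for H9-N9 came out 0.10 Å too short, which counts as a hit. On the position of the saddle point: the blind forecast that the transition state would be central holds: the saddle point is central.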